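`N#CC[C:2]#[N+:7][S-:3].C[C:9](c1c(F)c(F)c(F)c(F)c1F)=[O:8]`

Look for C2-O8 and S3-C9, the two bonds to be made, in this reaction: `N#CC[C:2]#[N+:7][S-:3].C[C:9](c1c(F)c(F)c(F)c(F)c1F)=[O:8]>>C[C@:9]1(c2c(F)c(F)c(F)c(F)c2F)[S:3][N:7]=[C:2](CC#N)[O:8]1`. The step drawn here, read from left to right, is a 1,3-dipolar cycloaddition of a nitrile sulfide to a carbonyl group.

What do you have on the left? One partner is the nitrile sulfide, with three reacting atoms in a row: C2, N7 and S3. As drawn, N7 bears the formal positive charge and S3, at the end of the row, the formal negative one, and a triple bond joins C2 to N7. On its other side, C2 carries a methylene group, and that methylene bears a cyano group. The other partner is a ketone. Its carbonyl carbon C9 is double-bonded to O8 and carries a methyl group and a pentafluorophenyl ring.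

What do you have on the right? One molecule, built around a five-membered ring that holds one oxygen, one sulfur, one nitrogen and two carbons. Which atoms meet? The new bond C2-O8 joins one end of the row to the carbonyl oxygen, and the new bond S3-C9 joins the other end to the carbonyl carbon. And what is gone? No bond breaks outright as drawn. O8-C9 drops to a single bond, and C2-N7 is drawn as a double bond on the product side. The product carries no formal charges. C9 now has four different neighbours, namely the methyl group, the pentafluorophenyl ring, S3 and O8, and it is drawn with one configuration.

Both levels are run on one set of geometries, from B3LYP-D3(BJ)/def2-SVP; each reaction energy is taken between the separate, relaxed molecules of the two sides; the energies are electronic, in the gas phase. This step's reaction energy reads -35.9 kcal/mol at B3LYP-D3(BJ)/def2-SVP and -32.0 kcal/mol at B3LYP-D3(BJ)/def2-TZVP, a shift of +3.9 kcal/mol. Among the 67 steps counted for this class, the median shift is +3.0 kcal/mol, with eight of ten between +2.2 kcal/mol and +3.8 kcal/mol; this step is not among those counted; it lies over that span. On a further step of the class, the reaction energy at B3LYP-D3(BJ)/def2-TZVP is estimated as the one at B3LYP-D3(BJ)/def2-SVP plus 3.0 kcal/mol, give or take 0.8 kcal/mol (how far that span reaches from its median); what the margin covers is the shift's spread among the counted steps, not the error of either level. Applied to this step, the rule turns -35.9 kcal/mol into -32.9 kcal/mol (plus 3.0 kcal/mol), against -32.0 kcal/mol at B3LYP-D3(BJ)/def2-TZVP, a gap of 0.9 kcal/mol, outside the margin; if the 3.0 kcal/mol is left out, the gap comes to 3.9 kcal/mol. This step's reaction energy is better taken from ωB97M-V/def2-TZVP, which on the same geometries gives -43.3 kcal/mol.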